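The bonds to be made and changed can be read straight off the drawing: `CCC(C)=[C:8]=[O:4].C[C:9](F)=[C:5]=O>>CC/C(C)=[C:8]1/[O:4][C:5](=O)[C@@:9]1(C)F`. C9-C8 is a new bond, joining the carbon that carries the methyl group and the fluorine in one ketene to the central carbon of the other ketene. C5-O4 is a new bond too, and it joins the central carbon of the fluorinated ketene to the oxygen of its partner. C9-C5 drops to a single bond. C8-O4 drops to a single bond. C8 keeps a double bond to the carbon that carries the ethyl and methyl groups, and that double bond now stands outside the ring. C5 keeps its own oxygen as a carbonyl group. Four atoms make up the ring of the product, C8, O4, C5 and C9, and C9 is now a stereocentre bearing its methyl group and its fluorine.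

As drawn, from left to right, this step is a [2+2] cycloaddition of two ketenes to a 4-alkylidene beta-lactone (the diketene type).

As someone who has to decide whether to try this coupling, I have two questions. How high is the barrier these two molecules have to get over? And how far does that figure differ from one level of theory to another on the same structures?

The saddle point and the minima on both sides were optimised at B3LYP-D3(BJ)/def2-SVP in gas phase, and those structures stay untouched from here on. Every other level is a single point on them, and each barrier belongs to its level. Energies are given in electronic energy at B3LYP-D3(BJ)/def2-SVP in the gas phase, unless something else is named, and a barrier is counted from the separated molecules.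

Take the shifts ahead of the barriers, starting with the level that keeps the basis set of the geometry's own level. Going from B3LYP-D3(BJ)/def2-SVP to B3LYP/def2-SVP//B3LYP-D3(BJ)/def2-SVP, in electronic energy in the gas phase, raises the barrier, counted from the separated molecules, by 6.8 kcal/mol. Now the level with another functional and another basis set. Going from B3LYP-D3(BJ)/def2-SVP to ωB97M-V/def2-TZVP//B3LYP-D3(BJ)/def2-SVP, in electronic energy in the gas phase, raises the barrier, counted from the separated molecules, by 3.1 kcal/mol.

Now the barriers themselves. Keeping the structures of the saddle point and of the minima on both sides as B3LYP-D3(BJ)/def2-SVP gave them, the barrier in electronic energy above the separated molecules in the gas phase is 13.5 kcal/mol at B3LYP-D3(BJ)/def2-SVP, 20.2 kcal/mol at B3LYP/def2-SVP and 16.5 kcal/mol at ωB97M-V/def2-TZVP.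

The other end of the step is the drawn product set against the two separate ketenes. How much energy comes out on closing the ring? The step comes out at a -44.4 kcal/mol reaction energy in electronic energy between the separate, relaxed molecules of the two sides at B3LYP-D3(BJ)/def2-SVP in the gas phase. Next comes a -39.3 kcal/mol reaction energy in electronic energy between the separate, relaxed molecules of the two sides at B3LYP/def2-SVP//B3LYP-D3(BJ)/def2-SVP in the gas phase. The third figure is a -45.5 kcal/mol reaction energy in electronic energy between the separate, relaxed molecules of the two sides at ωB97M-V/def2-TZVP//B3LYP-D3(BJ)/def2-SVP in the gas phase.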